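The case can be opened from the drawings alone. In the diazo compound `Clc1ccc([CH:7]=[N+:5]=[N-:6])cc1`, C7 carries one hydrogen and a para-chlorophenyl ring, and it is bonded to N5, which is in turn bonded to the terminal nitrogen N6. As drawn, N5 carries the positive formal charge and N6 the negative one. In the alkyne `COC(=O)C[C:2]#[CH:8]`, C8 carries only its hydrogen, whereas C2 carries a methylene group, and that methylene leads to the methyl ester. The ester group therefore stands one atom away from the triple bond.

The fork lies in how the two ends of the diazo unit meet the two ends of the triple bond. The whole reaction on the substituted carbon at carbon path is drawn as `Clc1ccc([CH:7]=[N+:5]=[N-:6])cc1.COC(=O)C[C:2]#[CH:8]>>COC(=O)C[C:2]1=[CH:8][N:6]=[N:5][C@H:7]1c1ccc(Cl)cc1`. Here C7-C2 and N6-C8 form. In the product `COC(=O)C[C:2]1=[CH:8][N:6]=[N:5][C@H:7]1c1ccc(Cl)cc1`, the ring carbon bearing the ester-side methylene is bonded to C7, which keeps its aryl ring, and the ring carbon with one hydrogen is bonded to nitrogen. The substituted carbon at nitrogen path is drawn as `Clc1ccc([CH:7]=[N+:5]=[N-:6])cc1.COC(=O)C[C:2]#[CH:8]>>COC(=O)C[C:2]1=[CH:8][C@@H:7](c2ccc(Cl)cc2)[N:5]=[N:6]1`. Here C7-C8 and N6-C2 form, and the product `COC(=O)C[C:2]1=[CH:8][C@@H:7](c2ccc(Cl)cc2)[N:5]=[N:6]1` has the methylene-bearing ring carbon bonded to nitrogen. Each product holds a ring of five atoms, made up of C7, N5, N6, C2 and C8. On both paths C7-N5 drops to a single bond, and C2-C8, drawn triple in the alkyne, is drawn double in the ring.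

From the structures, a reader could build an expectation on the two ends of each partner. The forecaster reasoned that C7 would be the nucleophilic end of the diazo unit, with the larger coefficient in its filled frontier orbital. It reasoned that the alkyl substituent on C2 would polarise the triple bond and give C8 the larger coefficient in the empty frontier orbital. C7 should then bond to C8, and N6 should bond to C2. The forecaster argued that the aryl ring on C7 would be unwelcome beside the substituted C2, whereas the bare nitrogen N6 would accommodate C2 easily. The forecaster expected that the substituted carbon at nitrogen path would have the lower barrier.

Unless the sentence names something else, read every energy as electronic energy at ωB97M-V/def2-TZVP on geometries from B3LYP-D3(BJ)/def2-SVP in the gas phase and every barrier as measured from the separated molecules. The blind forecast that the substituted carbon at nitrogen path would have the lower barrier does not hold: the barrier in electronic energy above the separated molecules at ωB97M-V/def2-TZVP//B3LYP-D3(BJ)/def2-SVP in the gas phase on the substituted carbon at nitrogen path, 13.7 kcal/mol, and that on the substituted carbon at carbon path, 13.6 kcal/mol, are about the same.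

Set side by side, the barrier in electronic energy above the separated molecules at ωB97M-V/def2-TZVP//B3LYP-D3(BJ)/def2-SVP in the gas phase of the substituted carbon at carbon path and that of the substituted carbon at nitrogen path lie 0.1 kcal/mol apart, which counts as about the same. The substituted carbon at carbon path and the substituted carbon at nitrogen path lie too close to name a winner.

The saddle points can now be followed atom by atom. On both paths the reacting atoms form a ring of five atoms at the transition state. By bond order is meant the Wiberg bond order in the IAO basis, by charge the IAO charge, at B3LYP-D3(BJ)/def2-SVP. The transition state is early in both paths.

How far has each new bond come? C7-C2 has made 28% of its change in bond order at the transition state of the substituted carbon at carbon path, and N6-C8 has made 26% of its change in bond order. Read as a pair, at the transition state of the substituted carbon at carbon path, C7-C2 and N6-C8 are about equally far along. For the other orientation, C7-C8 has made 31% of its change in bond order at the transition state of the substituted carbon at nitrogen path, and N6-C2 has made 24% of its change in bond order.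

The charges come next, beginning with the diazo unit: the two paths are about the same in the charge on C7 and the charge on N6, all at the transition state. Where C7 meets C2, the alkyne atoms carry -0.06 e on C2 at the transition state of the substituted carbon at carbon path and -0.24 e on C8. Where C7 meets C8, the same two atoms carry -0.05 e on C2 at the transition state of the substituted carbon at nitrogen path and -0.23 e on C8.

What of the two ring products? The reaction energy in electronic energy between the separate, relaxed molecules of the two sides at ωB97M-V/def2-TZVP//B3LYP-D3(BJ)/def2-SVP in the gas phase on the substituted carbon at nitrogen path, -55.9 kcal/mol, and that on the substituted carbon at carbon path, -56.5 kcal/mol, are about the same.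

A second pair of barrier values comes from the method behind the geometries. The barrier in electronic energy above the separated molecules at B3LYP-D3(BJ)/def2-SVP in the gas phase on the substituted carbon at nitrogen path, 9.8 kcal/mol, is higher than that on the substituted carbon at carbon path, 8.6 kcal/mol.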